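Look at the groups around the reacting atoms in `CC[C:5]#[N+:8][CH2-:7].COC(=O)C[C:9]#[C:1]C>>CC[C:5]1=[N:8][CH2:7][C:9](CC(=O)OC)=[C:1]1C`. On the left, C5 carries an ethyl group, N8 stands next to it, and C7 is a bare methylene end. In the alkyne, C1 carries a methyl group and C9 a methylene bearing the ester group. Which bonds must form? C5-C1 forms and C7-C9 forms, so a ring closes. The product holds a five-membered ring. The step drawn here, read from left to right, is a 1,3-dipolar cycloaddition of a nitrile ylide to an alkyne.

What would you expect from these structures alone? The forecaster reasoned that a nitrile ylide should be among the most reactive dipoles, with its highest occupied orbital lying high. It reasoned that an ester group one carbon from the triple bond would give the alkyne no real activation. Alkyl groups on both alkyne carbons should add some cost. The forecaster concluded that the dipole would still engage such a sluggish alkyne with ease.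

And where should the step end? The forecaster expected two new carbon-carbon single bonds to replace two pi bonds. It reasoned that neutralising the charge-separated ylide would make the step very favourable. The forecaster thought a ring with a saturated carbon at C7 would cap the gain somewhat.

How do you read an energy from here on? Unless the sentence names something else, read every energy as electronic energy at ωB97M-V/def2-TZVP on geometries from B3LYP-D3(BJ)/def2-SVP in the gas phase and every barrier as measured from the separated molecules. The calculation finds a barrier of 10.1 kcal/mol at ωB97M-V/def2-TZVP//B3LYP-D3(BJ)/def2-SVP in the gas phase, in electronic energy, above the separated molecules. The blind forecast of 11.0 kcal/mol for the barrier in electronic energy above the separated molecules at ωB97M-V/def2-TZVP//B3LYP-D3(BJ)/def2-SVP in the gas phase came out 0.9 kcal/mol too high, which counts as a hit.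

Now change the kind of energy, one term at a time. Zero-point energy is the vibrational energy that a molecule keeps even in its lowest state. With that term included, the climb comes out as a barrier of 11.0 kcal/mol at ωB97M-V/def2-TZVP//B3LYP-D3(BJ)/def2-SVP in the gas phase, in electronic energy with zero-point energy, above the separated molecules. Enthalpy brings a barrier of 10.7 kcal/mol at ωB97M-V/def2-TZVP//B3LYP-D3(BJ)/def2-SVP in the gas phase, in enthalpy, above the separated molecules. Next in line is free energy, with a barrier of 23.6 kcal/mol at ωB97M-V/def2-TZVP//B3LYP-D3(BJ)/def2-SVP in the gas phase, in free energy (harmonic, 1 atm), above the separated molecules. What about the low modes? Treating them after Grimme gives a barrier of 24.3 kcal/mol at ωB97M-V/def2-TZVP//B3LYP-D3(BJ)/def2-SVP in the gas phase, in free energy (low modes after Grimme, 1 atm), above the separated molecules. And the standard state? Switching it brings a barrier of 21.7 kcal/mol at ωB97M-V/def2-TZVP//B3LYP-D3(BJ)/def2-SVP in the gas phase, in free energy (harmonic, 1 M), above the separated molecules. With the Grimme treatment, the same switch gives a barrier of 22.4 kcal/mol at ωB97M-V/def2-TZVP//B3LYP-D3(BJ)/def2-SVP in the gas phase, in free energy (low modes after Grimme, 1 M), above the separated molecules.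

From where do you count? The same saddle point stands at a barrier of 16.0 kcal/mol at ωB97M-V/def2-TZVP//B3LYP-D3(BJ)/def2-SVP in the gas phase, in electronic energy, above the complex of the two partners. Free energy, from that complex, gives a barrier of 16.9 kcal/mol at ωB97M-V/def2-TZVP//B3LYP-D3(BJ)/def2-SVP in the gas phase, in free energy (harmonic, 1 atm), above the complex of the two partners.

Where does the step lead? The path ends with a -90.9 kcal/mol reaction energy at ωB97M-V/def2-TZVP//B3LYP-D3(BJ)/def2-SVP in the gas phase, in electronic energy, between the minima at the two ends of the path. The geometry level gives a -85.3 kcal/mol reaction energy at B3LYP-D3(BJ)/def2-SVP in the gas phase, in electronic energy, between the minima at the two ends of the path. The two sides as separate molecules show a -96.8 kcal/mol reaction energy at ωB97M-V/def2-TZVP//B3LYP-D3(BJ)/def2-SVP in the gas phase, in electronic energy, between the separate, relaxed molecules of the two sides. The blind forecast of -65.0 kcal/mol for the reaction energy in electronic energy between the separate, relaxed molecules of the two sides at ωB97M-V/def2-TZVP//B3LYP-D3(BJ)/def2-SVP in the gas phase came out 31.8 kcal/mol too high.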